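The first thought on seeing the structures goes to the step as drawn: `[CH2:8]=[O+:6][O-:9].C[C:5](C(F)(F)F)=[CH2:7]>>C[C@:5]1(C(F)(F)F)[CH2:8][O:6][O:9][CH2:7]1`. As drawn, from left to right, this step is a 1,3-dipolar cycloaddition of a carbonyl oxide to an alkene. Partner A is `[CH2:8]=[O+:6][O-:9]`, which bears O6, C8 and O9, and partner B is `[CH2:7]=[C:5](C)C(F)(F)F`, which bears C5 and C7. In partner A, C8 is double-bonded to the positively charged O6, and O9 carries the formal negative charge. In partner B, C5 bears a methyl group and a trifluoromethyl group and is double-bonded to the methylene carbon C7. C8-C5 forms and O9-C7 forms, while C8-O6 drops to a single bond and C5-C7 drops to a single bond. The product holds a five-membered ring with an oxygen-oxygen link in it.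

The forecaster reasoned that two weak pi systems would turn into two new single bonds and that the charge-separated dipole would be quenched. It concluded that the reaction should be strongly exothermic. The saddle point should therefore sit early on the path, and the barrier should be low. The forecaster judged O9 to be the nucleophilic end of the dipole and C8 to be its electrophilic end. It reasoned that the trifluoromethyl group on C5 would drain electron density from the double bond. C7 should then be the natural target for O9. The forecaster expected a short forming O9-C7 bond at the saddle point. C5 should become a quaternary carbon with both groups on it. The forecaster thought that this change would push the C8-C5 distance out to a long value.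

The energies of the step come next: the level is ωB97M-V/def2-TZVP//B3LYP-D3(BJ)/def2-SVP in the gas phase and the energies are given in electronic energy, unless something else is named; a barrier is counted from the separated molecules. For the whole step the calculation gives a reaction energy of -70.6 kcal/mol in electronic energy between the separate, relaxed molecules of the two sides at ωB97M-V/def2-TZVP//B3LYP-D3(BJ)/def2-SVP in the gas phase. Among the starting molecules, the frontier orbitals of the first partner are the HOMO of partner A at -6.7 eV at B3LYP-D3(BJ)/def2-SVP and the LUMO of partner A at -2.6 eV at B3LYP-D3(BJ)/def2-SVP. Partner B has the HOMO of partner B at -7.8 eV at B3LYP-D3(BJ)/def2-SVP and the LUMO of partner B at -0.6 eV at B3LYP-D3(BJ)/def2-SVP. Of the two possible pairings of these orbitals, the gap from the HOMO of partner A to the LUMO of partner B at B3LYP-D3(BJ)/def2-SVP, 6.1 eV, is larger than the gap from the HOMO of partner B to the LUMO of partner A at B3LYP-D3(BJ)/def2-SVP, 5.3 eV. Both molecules are bent out of their relaxed shapes at the saddle point, and the electronic distortion energy of partner A at B3LYP-D3(BJ)/def2-SVP in the gas phase, 3.1 kcal/mol, and that of partner B, 3.6 kcal/mol, are about the same. Set against that cost stands an electronic interaction energy of -12.9 kcal/mol between the two distorted partners at the transition state at B3LYP-D3(BJ)/def2-SVP in the gas phase. The climb from the bound pair is a 3.4 kcal/mol barrier in electronic energy above the complex of the two partners at ωB97M-V/def2-TZVP//B3LYP-D3(BJ)/def2-SVP in the gas phase. The figure for the step as a whole is a -2.5 kcal/mol barrier in electronic energy above the separated molecules at ωB97M-V/def2-TZVP//B3LYP-D3(BJ)/def2-SVP in the gas phase. The blind forecast of 6.0 kcal/mol for the barrier in electronic energy above the separated molecules at ωB97M-V/def2-TZVP//B3LYP-D3(BJ)/def2-SVP in the gas phase lies 8.5 kcal/mol over the calculated value. The separated molecules first bind to a complex that lies 5.9 kcal/mol below them; the saddle point lies above that complex and below the separated molecules: hence the minus sign.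

The geometry of the new ring gives the scale for the distances: the closed product has C8-C5 at 1.55 Å at the product end of the path and O9-C7 at 1.41 Å. The optimised saddle point has C8-C5 at 2.48 Å at the transition state. The forecast of 2.55 Å for C8-C5 is 0.07 Å longer than the calculated value and counts as a hit. At the oxygen end of the dipole the same structure has O9-C7 at 2.32 Å. The forecast of 2.05 Å for O9-C7 is 0.27 Å shorter than the calculated value.

How far the bonds have changed is the remaining question. The charges are IAO charges and the bond orders are of Wiberg's kind, in the IAO basis, at B3LYP-D3(BJ)/def2-SVP. The two new contacts appear as C8-C5 with a bond order of 0.19 at the transition state and O9-C7 with a bond order of 0.22. Of the two drawn double bonds, the saddle point retains C8-O6 with a bond order of 1.44 and C5-C7 with a bond order of 1.67. C8-C5 has covered 17% of the way to its product bond order, and O9-C7 has covered 19% of the way to its product bond order. On average the two forming bonds stand at 18% of their change in bond order. Comparing the two new bonds, at the transition state, O9-C7 and C8-C5 are about equally far along. The structure has a synchronicity of 0.97 at the transition state. The path has a single stage. The blind forecast that the transition state would be early holds: the saddle point is early.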